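`O=[C:8]=[CH:2]F.CCC[CH:7]=[O:1]`

How close does a forecast made from the structures alone come to the calculation for this ketene and this aldehyde?

On seeing the two structures, the forecaster thought of a thermal cycloaddition that would close a four-membered lactone ring. Let us read the drawings the same way, slowly. The drawn product has a ring of three carbons and one oxygen. One ring carbon carries the carbonyl oxygen, the next carries fluorine, and the next carries a propyl chain. C8 is the ketene carbon that bears the carbonyl oxygen, C2 is the ketene carbon that bears fluorine, C7 is the aldehyde carbon that bears the propyl chain, and O1 is the aldehyde oxygen. Two bonds form, C8-O1 and C2-C7, and both of them belong to the new ring.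

The forecaster argued that a ketene cycloaddition should avoid a symmetric transition state. The forecaster reasoned that the lone pairs of O1 would reach for the strongly electrophilic carbon C8. It expected C8-O1 to be fairly short at the transition state, and it expected C2-C7 to be still long. The fluorine on C2 should withdraw density and should make C8 more electrophilic, which should lower the barrier. The forecaster judged the propyl chain a weak donor that should help the attack of O1 slightly. The forecaster judged the aldehyde a poor partner, and it thought that even the activated ketene would not remove that handicap. The forecaster concluded with a value for the barrier and a length for each forming bond, and it pictured a transition state that would be central when averaged over both bonds.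

Those are the items to check. We take them one at a time, with the calculation's number beside each, and we begin by naming the two molecules. Partner A is `O=[C:8]=[CH:2]F`, which bears C2 and C8, and partner B is `CCC[CH:7]=[O:1]`, which bears O1 and C7.

A useful place to start is the frontier orbitals of each partner. Partner A brings the HOMO of partner A at -6.6 eV at B3LYP-D3(BJ)/def2-SVP and the LUMO of partner A at -2.3 eV at B3LYP-D3(BJ)/def2-SVP. Partner B brings the HOMO of partner B at -6.9 eV at B3LYP-D3(BJ)/def2-SVP and the LUMO of partner B at -0.7 eV at B3LYP-D3(BJ)/def2-SVP. Two pairings are possible, and the gap from the HOMO of partner B to the LUMO of partner A at B3LYP-D3(BJ)/def2-SVP, 4.7 eV, is smaller than the gap from the HOMO of partner A to the LUMO of partner B at B3LYP-D3(BJ)/def2-SVP, 5.8 eV.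

Now for the height of the climb. Energies need a convention: barriers are counted from the complex of the two partners; unless something else is named they are given in electronic energy, in the gas phase, at B3LYP-D3(BJ)/def2-TZVP//B3LYP-D3(BJ)/def2-SVP. On that footing the calculation gives a barrier of 15.4 kcal/mol in electronic energy above the complex of the two partners at B3LYP-D3(BJ)/def2-TZVP//B3LYP-D3(BJ)/def2-SVP in the gas phase. The blind forecast of 28.0 kcal/mol for the barrier in electronic energy above the complex of the two partners at B3LYP-D3(BJ)/def2-TZVP//B3LYP-D3(BJ)/def2-SVP in the gas phase was 12.6 kcal/mol too high. For the step as a whole there is a reaction energy in electronic energy between the minima at the two ends of the path at B3LYP-D3(BJ)/def2-TZVP//B3LYP-D3(BJ)/def2-SVP in the gas phase that comes to -32.2 kcal/mol.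

Next come the two forming bonds, taken one by one at the saddle point. The optimised structure has a C2-C7 distance of 2.48 Å at the transition state. The forecast of 2.30 Å for C2-C7 was 0.18 Å too short. Turning to the carbon-oxygen bond, the same structure has a C8-O1 distance of 1.75 Å. The forecast of 1.75 Å for C8-O1 was exactly right, which counts as a hit. For scale, the calculation also has a C2-C7 distance of 1.54 Å at the product end of the path and a C8-O1 distance of 1.37 Å.

That leaves the look of the transition state. The charges are IAO charges and the bond orders are of Wiberg's kind, in the IAO basis, at B3LYP-D3(BJ)/def2-SVP. The two forming bonds show a C2-C7 bond order of 0.22 at the transition state and a C8-O1 bond order of 0.45. The two bonds already present in the partners show a C2-C8 bond order of 1.39 and a C7-O1 bond order of 1.49. Turning to charge, in the same structure partner A has taken up 0.10 e of charge at the transition state, and partner B has given up 0.10 e of charge at the transition state. Over the whole path, along the path the bonds change in one stage. As for progress, C2-C7 stands at 23% of its change in bond order at the transition state, and C8-O1 stands at 40% of its change in bond order. On average the two forming bonds stand at 31% of their change in bond order. The blind forecast that the transition state would be central does not hold: this is an early transition state.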